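`Cl[C:4]#[N+:7][O-:3].COC(=O)[C:6]1=[CH:2]CCC1=O>>COC(=O)[C@@:6]12C(=O)CC[C@@H:2]1[C:4](Cl)=[N:7][O:3]2`

`Cl[C:4]#[N+:7][O-:3].C[C:6]1=[CH:2]CCC1=O>>C[C@:6]12C(=O)CC[C@H:2]1[C:4](Cl)=[N:7][O:3]2`

Each of the two reactions drawn here, read from left to right, is a 1,3-dipolar cycloaddition of a nitrile oxide to an alkene.

Same in both: the nitrile oxide, a chain of C4, N7 and O3 with chlorine on C4, a formal plus on N7 and a formal minus on O3. Same again: the five-carbon ring of the alkene partner, a cyclopentenone. Its double bond is C2-C6. C2 carries one hydrogen and a methylene group, and a second methylene group leads on to the ketone carbon, which is joined to C6.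

Bonds, for both reactions: two form, C4-C2 and O3-C6, and none breaks. C2-C6 drops to a single bond, and C4-N7 is drawn as a double bond in the product.

The one change is the group on C6. The methoxycarbonyl member has a methyl ester there, attached through its carbonyl carbon; the methyl member has a plain methyl group. Note for later: C6 is itself a reacting atom, the one that gains the new bond to O3.

Products: two fused rings sharing C2-C6, the cyclopentanone and a new five-membered ring of O3, C6, C2, C4 and N7. Chlorine stays on C4, and the varied group stays on C6, whose neighbours are then O3, C2, the ketone carbon and that group.

A barrier means, for both members, the height above the separated molecules; each structure is the one optimised at B3LYP-D3(BJ)/def2-SVP, whatever the level of its energy; at 1.0 kcal/mol or less a gap counts as too close to call; the kind of energy and the medium stay the same throughout: electronic energy, in the gas phase.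

The methoxycarbonyl member comes to a barrier of 11.1 kcal/mol at M06-2X/def2-TZVP, the methyl member to one of 12.8 kcal/mol: the methoxycarbonyl member has the lower barrier, by 1.7 kcal/mol.

The barriers at ωB97M-V/def2-TZVP are 7.8 kcal/mol for the methoxycarbonyl member and 9.7 kcal/mol for the methyl member; the gap is 1.9 kcal/mol, and the lower barrier is the methoxycarbonyl member's.

From M06-2X/def2-TZVP to ωB97M-V/def2-TZVP the methoxycarbonyl member's barrier moves by -3.3 kcal/mol and the methyl member's by -3.1 kcal/mol; taken as the methyl member's barrier less the methoxycarbonyl member's, the gap is +1.7 kcal/mol at M06-2X/def2-TZVP and +1.9 kcal/mol at ωB97M-V/def2-TZVP, a move of 0.2 kcal/mol.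

Among 865 counted pairs that 961 reactions of the class form, a barrier's move has a median size of 3.1 kcal/mol, a gap's move one of 0.2 kcal/mol, and eight of ten gaps move by no more than 0.6 kcal/mol; of the 479 pairs whose gap is called at M06-2X/def2-TZVP, the order at ωB97M-V/def2-TZVP is the same in 462, the reverse in none and too close to call in 17; this pair is among those counted.

Where a further pair of the class comes in, carry the gap over from M06-2X/def2-TZVP to ωB97M-V/def2-TZVP unchanged and allow 0.6 kcal/mol, which covers eight cases of ten; a barrier by itself moves by 3.1 kcal/mol in the median, at least twice as far as a gap (0.2 kcal/mol); none of these numbers says how accurate either level is.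

This pair's own move of the gap, 0.2 kcal/mol, lies within the 0.6 kcal/mol that covers eight cases of ten; the pair's order holds: the methoxycarbonyl member has the lower barrier at M06-2X/def2-TZVP and at ωB97M-V/def2-TZVP.

How often such an estimate holds was counted on some computed cases of the class; for further cases it may hold less often.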